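`N#C[C@@H:3]1[C:9](=O)[CH:8]=[C:7]1c1ccccc1`

Start with the bonds that have to be made and broken among C3, C7, C8 and C9, and read them off the drawing: `N#C[C@@H:3]1[C:9](=O)[CH:8]=[C:7]1c1ccccc1>>N#C/[CH:3]=[C:7](\c1ccccc1)[CH:8]=[C:9]=O`. The step drawn here, read from left to right, is an electrocyclic ring opening of a cyclobutenone to a vinylketene.

What do you have on the left? A single molecule with a four-membered carbon ring that holds a ketone and one ring double bond. On the right you again have a single molecule, an open chain that ends in a ketene. Which bond has to go? C9-C3 breaks, and that opens the ring. Does any new pair of atoms become bonded? None does: the other changes lie on bonds that the ring already has. C7-C3 rises to a double bond. C9-C8 rises to a double bond, and C9 then carries double bonds to C8 and to its oxygen. C8-C7 drops to a single bond. And what sits at these atoms? C3 carries the cyano group and one hydrogen; it is a stereocentre on the left and an alkene carbon on the right. C7 carries the phenyl group, and C8 carries one hydrogen. Across the new double bond, the drawing places the cyano group and the phenyl group on the same side.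

Throughout this class one molecule becomes another; the level is B3LYP-D3(BJ)/def2-SVP in the gas phase, for geometries and harmonic frequencies too; each reaction energy is the difference between the minima at the two ends of the path: what the product side has, less what the reactant side has. The electronic reaction energy of this step, -3.4 kcal/mol, becomes -4.4 kcal/mol with zero-point energy: the correction amounts to -1.0 kcal/mol. Every vibration keeps some energy even at absolute zero, its zero-point energy; as many molecules leave as entered, and what changes is how stiff the vibrations are. Across all classes, over 550 computed steps in which one molecule becomes another (none larger than 23 non-hydrogen atoms), the middle one of the corrections is +0.3 kcal/mol; four in five stay between -1.0 kcal/mol and +2.1 kcal/mol; for any such step of a class not counted here the electronic reaction energy stands as the estimate; margin 1.8 kcal/mol. Within the class, over 127 counted steps, the correction has its median at -0.9 kcal/mol; -1.3 kcal/mol to -0.5 kcal/mol holds four of five; this step's own correction lies inside that range. To estimate the reaction energy with zero-point energy of a further step of this class, take 0.9 kcal/mol off its electronic reaction energy and allow 0.4 kcal/mol, as far as that range reaches from the median; both margins are on the correction between the two kinds of energy, neither on the level's own error. Worked on this step, the rule by the count of molecules keeps -3.4 kcal/mol; computed: -4.4 kcal/mol; 1.0 kcal/mol apart, inside the count's margin of 1.8 kcal/mol. The class's rule, worked likewise: -3.4 kcal/mol less 0.9 kcal/mol gives -4.3 kcal/mol, 0.1 kcal/mol from the computed -4.4 kcal/mol, inside the class's margin of 0.4 kcal/mol; the nearer estimate is the class's.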